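`Br[c:8]1[n:6][n:11][cH:4][n:10][n:1]1.C[C:2]#[CH:5]>>C[C:2]1=[CH:5][C@H:4]2[N:11]=[N:6][C@:8]1(Br)[N:1]=[N:10]2`

`CCC[c:8]1[n:6][n:11][cH:4][n:10][n:1]1.C[C:2]#[CH:5]>>CCC[C@:8]12[N:6]=[N:11][C@H:4]([N:10]=[N:1]1)[CH:5]=[C:2]2C`

As drawn, from left to right, either reaction is a Diels-Alder reaction of an azine with an alkyne.

In the bromo member and the propyl member alike, the alkyne is propyne, with a methyl group on C2 and a hydrogen on C5, and the azine is a tetrazine: a six-membered ring of two carbons and four nitrogens. Going round the ring from C8, the atoms run N6, N11, C4, N10, N1, and C4 carries a hydrogen in both members. Two bonds form, C8-C2 and C4-C5, and no bond breaks in the drawing. C2-C5 goes from a triple bond to a double bond. C8-N1, C8-N6, N10-C4 and N11-C4 each drop to a single bond, while N1-N10 and N6-N11 each rise to a double bond. The one group that differs stands on C8: a bromine atom in the bromo member, a propyl chain in the propyl member. It is attached directly to a reacting atom, one that gains a bond. Each product is a bicycle with C4 and C8 as bridgeheads, linked by three two-atom bridges: N11 and N6, N10 and N1, C5 and C2. The bromine atom or the propyl chain remains on the bridgehead C8.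

Both kinds of energy rest on the geometries computed at B3LYP-D3(BJ)/def2-SVP, and the harmonic frequencies are computed there too; for either member a barrier is the height above the separated molecules; at 1.0 kcal/mol or less a gap counts as too close to call; the numbers compared are barriers at B3LYP-D3(BJ)/def2-SVP in the gas phase; to get the zero-point-corrected energy, the harmonic vibrations' zero-point energy is added to the electronic energy.

The bromo member comes to a barrier of 13.3 kcal/mol in electronic energy, the propyl member to one of 14.8 kcal/mol; between the two lies a gap of 1.5 kcal/mol, the bromo member being the lower.

In the zero-point-corrected energy, the bromo member has a barrier of 14.3 kcal/mol and the propyl member one of 16.2 kcal/mol: the two lie 1.9 kcal/mol apart, and the bromo member has the lower barrier.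

From electronic energy to the zero-point-corrected energy the bromo member's barrier moves by +1.0 kcal/mol and the propyl member's by +1.4 kcal/mol; the propyl member's barrier less the bromo member's makes a gap of +1.5 kcal/mol before the change and of +1.9 kcal/mol after, a move of 0.4 kcal/mol.

Among 50 counted pairs that 50 reactions of the class form, the sizes of the moves have these medians: 1.2 kcal/mol for a barrier, 0.1 kcal/mol for a gap; for eight of ten gaps the move is 0.3 kcal/mol or less; where the gap is called in electronic energy, in 22 pairs, the order holds in the zero-point-corrected energy in 22, turns in none and is too close to call in none; this pair is among those counted.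

For a further pair of this class, the gap in electronic energy carries over to the zero-point-corrected energy as it is, within 0.3 kcal/mol in eight cases of ten; against a gap's 0.1 kcal/mol, a barrier's own median move is 1.2 kcal/mol: twice as much or more; none of these numbers says how accurate the harmonic treatment is.

With 0.4 kcal/mol, the move of this pair's gap lies beyond the allowance of 0.3 kcal/mol; the pair's order holds: the bromo member has the lower barrier in electronic energy and in the zero-point-corrected energy.

How often such an estimate holds was counted on some computed cases of the class; for further cases it may hold less often.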